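The bonds that have to be made and broken are named by the atom labels of the reaction `C[S@@:1](=[O:2])[C@@:6]1(Cc2ccccc2)CC[CH2:7]1>>C[S:1][OH:2].c1ccc(C[C:6]2=[CH:7]CC2)cc1`. The step drawn here, read from left to right, is a sulfoxide syn elimination. The left side holds one molecule, the sulfoxide `C[S@@:1](=[O:2])[C@@:6]1(Cc2ccccc2)CC[CH2:7]1`. Its sulfur, S1, carries a methyl group and the oxygen O2, and its remaining bond runs to C6, a carbon of a four-membered carbocycle. C6 also bears a benzyl group and has no hydrogen of its own. C7, the ring methylene carbon bonded to C6, bears the hydrogen named H7. S1 is drawn with a defined configuration. The right side holds two molecules: the sulfenic acid `C[S:1][OH:2]` and the cyclobutene `c1ccc(C[C:6]2=[CH:7]CC2)cc1`. New on the product side is H7-O2, which makes O2 the hydroxyl oxygen of the acid. Gone are H7-C7 and C6-S1. The sulfur-oxygen bond is drawn double on the left and single on the right, and C7-C6 rises to a double bond. On the right, C6 is the alkene carbon with the benzyl group and C7 is the alkene carbon with one hydrogen. The named atoms of the reactant make an unbroken chain, from O2 through S1, C6 and C7 to H7, and the two ends of that chain are the atoms joined in the new bond. Both reaction energies are taken between the separate, relaxed molecules of the two sides, the reactant side's energy being taken off the product side's; throughout this class one molecule becomes two; the level is B3LYP-D3(BJ)/def2-SVP in the gas phase, for geometries and harmonic frequencies too; free energies are for ideal gases at 298.15 K, each species at 1 atm. This step's reaction energy: 17.7 kcal/mol in electronic energy, 0.4 kcal/mol in free energy; the correction is -17.3 kcal/mol. -14.9 kcal/mol is the entropy term by itself: splitting one molecule into two trades vibration for translation and rotation; the remaining -2.4 kcal/mol of the correction comes from zero-point energy and thermal enthalpy. Across all classes, over 8,144 computed steps in which one molecule becomes two (none larger than 24 non-hydrogen atoms), the median correction is -15.1 kcal/mol, four in five from -17.1 kcal/mol to -13.3 kcal/mol; for a similar step of a class not counted here: take 15.1 kcal/mol off its electronic reaction energy; margin 2.0 kcal/mol. The margin is too narrow for some kinds of splitting, though, which take off about 18 kcal/mol. The 93 steps counted for this class have their median correction at -15.5 kcal/mol, and four in five of the corrections lie between -17.1 kcal/mol and -14.4 kcal/mol; this step lies under that range. The class's rule gives a further step's reaction energy in free energy as its electronic reaction energy less 15.5 kcal/mol, give or take 1.6 kcal/mol (how far that range reaches from its median); a margin here is on the correction alone, not on the reaction energy's own accuracy. The coarser rule, worked on this step, gives 2.6 kcal/mol where the calculation has 0.4 kcal/mol: 2.2 kcal/mol apart, outside the coarser rule's margin of 2.0 kcal/mol. The class's rule, worked likewise: 17.7 kcal/mol less 15.5 kcal/mol gives 2.2 kcal/mol, 1.8 kcal/mol from the computed 0.4 kcal/mol, outside the class's margin of 1.6 kcal/mol; the nearer estimate is the class's.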